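The bonds that have to be broken in `CC(=O)[C@@]1(C)C[C@H:3]2[CH:9]=[N:2][C@:6]1(C)[N:4]=[N:8]2>>CC(=O)[C@@]1(C)C[CH:3]=[CH:9][N:2]=[C:6]1C.[N:8]#[N:4]` are C6-N4 and N8-C3. As drawn, from left to right, this step is a retro-Diels-Alder loss of dinitrogen from the bicyclic adduct of an azine and an alkene.

The reactant, `CC(=O)[C@@]1(C)C[C@H:3]2[CH:9]=[N:2][C@:6]1(C)[N:4]=[N:8]2`, is a bicyclic skeleton with two bridgehead carbons, C3 and C6, spanned by three bridges of two atoms each. One bridge consists of N4 and N8, joined by a double bond, with N4 attached to C6 and N8 attached to C3. A second consists of N2 and C9, also joined by a double bond, with N2 attached to C6 and C9 attached to C3. The third holds carbon alone: a methylene group attached to C3 and an unlabelled quaternary carbon attached to C6. Each ring that runs through two of the bridges has six members.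

The reacting atoms bear few groups. C3 carries one hydrogen and has the methylene group as its neighbour. C9 carries one hydrogen. C6 carries a methyl group and has the quaternary carbon as its neighbour, and that carbon bears a methyl group and an acetyl group. N2, N4 and N8 carry no substituent. Three stereocentres are drawn in the reactant: C3, C6 and the quaternary carbon.

No new pair of atoms is joined in this step. With C6-N4 and N8-C3 broken, N4 and N8 leave the skeleton as dinitrogen, `N#N`, drawn with a triple bond between them. What stays behind is `CC(=O)[C@@]1(C)C[CH:3]=[CH:9][N:2]=[C:6]1C`, a single six-membered ring that runs through the quaternary carbon, the methylene group, C3, C9, N2 and C6. Within that ring C3-C9 rises to a double bond, C9-N2 drops to a single bond, and C6-N2 rises to a double bond. No hydrogen changes its atom, and the methyl group stays on C6, which is now a ring carbon double-bonded to N2. The acetyl group and its neighbouring methyl group are drawn alike on both sides, and the quaternary carbon is the one stereocentre drawn in the product.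

Energies are electronic, at B3LYP-D3(BJ)/def2-SVP in the gas phase, counted from the minimum at the reactant end of the path; how far a bond has come means the share made of its change in Wiberg bond order between the path's two ends. This step's barrier is 6.3 kcal/mol and its reaction energy -36.1 kcal/mol. At the saddle point C6-N4 measures 1.81 Å (bond order 0.57) and N8-C3 measures 1.81 Å (bond order 0.59). At the saddle point the two breaking bonds have come 37% of their way on the mean; its class, 376 steps computed alike, has a median of 39%, with eight of ten from 36% to 42%: this step lies at the lower edge of that span, within a point of its end. Halved at the median of their reaction energies, -35.3 kcal/mol, these steps show a median of 38% at the saddle points of the more downhill half and of 39% in the other half: within a point of each other: in this class the two halves do not part; this step is of the more downhill half. Three classes computed alike, in the order of their median reaction energies, each with that median and with the median of how far the bonds have come at its saddle points: this step's class, 376 steps: -35.3 kcal/mol, 39%; a 1,3-dipolar cycloaddition of a diazo compound to a carbonyl group, 71 steps: -10.6 kcal/mol, 42%; an uncatalysed transfer of two hydrogens from an alcohol to a carbonyl group, 133 steps: +6.0 kcal/mol, 51%. Within 3 points of the median of this step's class: there lie eight of ten or more of its steps, and so much a next step of the class has to allow for.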